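A methyl group and a double bond to a nitrogen bearing one hydrogen sit on each of the two reacting carbons in `[H]/N=[CH:8]/C.[H]/N=[C:2](\C)[N:5](C)N>>[H]/N=[C:8](/C)[N:5](C)N.[H]/N=[CH:2]\C`. What changes in this step is this: a carbon-hydrogen bond forms, a carbon-nitrogen bond forms, a carbon-hydrogen bond breaks and a carbon-nitrogen bond breaks; the class of this step holds steps that start from two molecules, taken from a public data set and computed anew, that share one pattern of such changes with it. Membership goes by the changing bonds and by which of them share an atom, not by what else the molecules bear; the largest member has 9 non-hydrogen atoms. One reactant, `[H]/N=[CH:8]/C`, is a simple imine: its carbon C8 bears the methyl group, the imine nitrogen and H8, the one hydrogen on either reacting carbon. The other reactant, `[H]/N=[C:2](\C)[N:5](C)N`, has the same imine unit, and there the third substituent on the carbon C2 is N5. N5 is an uncharged nitrogen with three neighbours: C2, a methyl group and an amino group. It bears no hydrogen of its own, and its amino group stands one bond away from the reacting atoms. Neither reactant holds a ring or a formal charge. In this step C8-H8 breaks and N5-C2 breaks. At the saddle point C2, N5, C8 and H8 form a ring of four atoms. New in the products are C2-H8 and N5-C8: `[H]/N=[C:8](/C)[N:5](C)N` has N5, with its methyl and amino groups, on C8, and `[H]/N=[CH:2]\C` has the former H8 on C2. Electronic energies in the gas phase, barriers from the separated molecules; both levels on geometries from B3LYP-D3(BJ)/def2-SVP. At B3LYP-D3(BJ)/def2-SVP this step's barrier is 68.9 kcal/mol, at ωB97M-V/def2-TZVP 75.9 kcal/mol: a move by +7.0 kcal/mol. In its class, 60 steps computed alike, the same change comes to +6.6 kcal/mol in the median and to between +4.9 kcal/mol and +11.8 kcal/mol in eight of ten: this step lies inside that span. For a next step of this class computed alike, add the class's median to its barrier at B3LYP-D3(BJ)/def2-SVP and allow 5.2 kcal/mol either way for the barrier at ωB97M-V/def2-TZVP: eight of ten or more of the counted steps lay inside. Left as it stands, this step's 68.9 kcal/mol at B3LYP-D3(BJ)/def2-SVP lies 7.0 kcal/mol from its barrier at ωB97M-V/def2-TZVP; with the median added the sum reads 75.5 kcal/mol and misses by 0.4 kcal/mol: within the allowance. The 60 steps counted include this step.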